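Take a look at `[CH2:4]=[CH:7][CH2:3][O:6][C:8](=[CH2:1])C1CCCC1` and read it the way you would read any drawing on the board. What sits on the reacting atoms? C8 carries three things: the ether oxygen O6, the cyclopentyl ring, and a double bond to C1, a bare methylene end. On the other side of O6 you find an allyl chain. C3 is a methylene, C7 bears one hydrogen, and C4 is a terminal methylene joined to C7 by a double bond. The allyl part has no substituent at C3, C7 or C4, and the one ring in the molecule is attached to C8.

This is a Claisen rearrangement, and you can work out its bonds from the drawing alone. Which bonds change? C1-C4 forms and O6-C3 breaks. C8-O6 rises to a double bond, and C3-C7 rises to a double bond as well. C1-C8 drops to a single bond, and C7-C4 drops to a single bond. The whole change reads `C1CCC([C:8]([O:6][CH2:3][CH:7]=[CH2:4])=[CH2:1])C1>>C1CCC([C:8](=[O:6])[CH2:1][CH2:4][CH:7]=[CH2:3])C1`, and it ends at the ketone `[CH2:3]=[CH:7][CH2:4][CH2:1][C:8](=[O:6])C1CCCC1`, with the carbonyl at C8 and a terminal double bond between C7 and C3.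

So where is the fork? Both paths make and break exactly the same bonds, and they share their starting structure and their product. What differs is a shape. At the transition state the reacting atoms C1, C8, O6, C3, C7 and C4 form a ring of six atoms, and that ring is a boat on one path and a chair on the other.

Which shape should you bet on with only the drawing in hand? The forecaster reasoned that the bare allyl part would offer no groups able to flip the usual order. It thought that the cyclopentyl ring on C8 would point outward in both shapes and nudge the boat slightly. The forecaster expected that the intrinsic preference of the six-membered array would dominate. The chair should keep its partial bonds staggered, and the boat should carry eclipsing and a flagpole contact. The forecaster expected that the chair path would have the lower barrier, and it guessed a definite size for the gap.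

Now for the energies: barriers are counted from the reactant at its lowest located minimum; unless something else is named they are given in electronic energy, in the gas phase, at ωB97M-V/def2-TZVP//B3LYP-D3(BJ)/def2-SVP. On the order of the two barriers, the blind forecast that the chair path would have the lower barrier holds: the barrier in electronic energy above the reactant at its lowest located minimum at ωB97M-V/def2-TZVP//B3LYP-D3(BJ)/def2-SVP in the gas phase on the chair path, 32.6 kcal/mol, is lower than that on the boat path, 36.8 kcal/mol. The blind forecast of 4.0 kcal/mol for the gap by which the chair path would lie below the other, both barriers taken in electronic energy above the reactant at its lowest located minimum at ωB97M-V/def2-TZVP//B3LYP-D3(BJ)/def2-SVP in the gas phase, came out 0.2 kcal/mol too small, which counts as a hit.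

Where does that leave the pair? The chair path is favoured over the boat path, of the paths computed, and the barrier in electronic energy above the reactant at its lowest located minimum at ωB97M-V/def2-TZVP//B3LYP-D3(BJ)/def2-SVP in the gas phase of the chair path lies 4.2 kcal/mol below that of the boat path.

Now walk up to each saddle point. Fix the scale for the bonds and atoms you are about to meet: the bond orders are of Wiberg's kind, in the IAO basis and the charges are IAO charges, at B3LYP-D3(BJ)/def2-SVP. Start on the boat path, where O6-C3 is further along than C1-C4 at the boat transition state. Turn then to the other ring shape: at the chair transition state, O6-C3 is further along than C1-C4. Where on the way from reactant to product do these structures stand? The transition state is central in both paths.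

How do the two compare bond by bond and atom by atom? The two paths are about the same in the share of its change in bond order that C1-C4 has made, the share of its change in bond order that O6-C3 has made, the charge on O6, the charge on C3 and the charge on C4, all at the transition state. What about C1, the atom that gains the new bond to C4? Side by side stand C1 with a charge of -0.35 e at the boat transition state and C1 with a charge of -0.33 e at the chair transition state.

And the far end of each path? Both paths arrive at the ketone, and the reaction energy in electronic energy between the separate, relaxed molecules of the two sides at ωB97M-V/def2-TZVP//B3LYP-D3(BJ)/def2-SVP in the gas phase on the boat path, -21.3 kcal/mol, and that on the chair path, -21.3 kcal/mol, are about the same.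

Finally, take the energies from the method that built the geometries: the barrier in electronic energy above the reactant at its lowest located minimum at B3LYP-D3(BJ)/def2-SVP in the gas phase on the boat path, 30.5 kcal/mol, is higher than that on the chair path, 27.5 kcal/mol.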